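Take the reactant end of the path, where every bond of the ring stands as drawn. The starting material is `CC(=O)OCc1ccc(-n2nnc(C)n2)cc1`, and the whole change, with labels on the reacting atoms, is `CC(=O)OCc1ccc(-[n:8]2[n:4][n:6][c:9](C)[n:7]2)cc1>>CC(=O)OCc1ccc([N-:8][N+:7]#[C:9]C)cc1.[N:4]#[N:6]`. The step drawn here, read from left to right, is a loss of dinitrogen from a 2,5-disubstituted tetrazole to a nitrile imine.

As a bench chemist I look at the left side first. The five-membered ring holds four nitrogens and one carbon. N8 carries the benzene ring, and the opposite position of that benzene ring carries a methylene with the acetate ester on it. C9 carries a methyl group. Going round the ring, N8 is bonded to N4, N4 to N6, N6 to C9, C9 to N7, and N7 back to N8. On the right side N4 and N6 stand apart as dinitrogen, `[N:4]#[N:6]`, and the organic product is `C[C:9]#[N+:7][N-:8]c1ccc(COC(C)=O)cc1`: a chain of N8, N7 and C9, with a triple bond between N7 and C9, a formal plus charge on N7 and a formal minus charge on N8. Comparing the two sides, two ring bonds must break, C9-N6 and N8-N4. The ester group and the methyl group stay as they are on both sides.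

For the numbers that come, energies are given in electronic energy at B3LYP-D3(BJ)/def2-SVP in the gas phase, unless something else is named, and a barrier is counted from the minimum at the reactant end of the path. In the same way, the charges are IAO charges and the bond orders are of Wiberg's kind, in the IAO basis. The path runs in one stage.

Do C9-N6 and N8-N4 break together, or one after the other? Along the path C9-N6 lags behind N8-N4. Bond by bond, N8-N4 is half changed at 32% of the stretch of the path in which the bonds change, and C9-N6 is half changed at 54% of that stretch.

The bonds to watch on the climb are C9-N6 and N8-N4, the two that tie the N4 and N6 pair to the rest of the molecule. In the calculation, at 52% of the stretch of the path in which the bonds change the electronic energy at B3LYP-D3(BJ)/def2-SVP in the gas phase is 37.5 kcal/mol above the minimum at the reactant end of the path, with C9-N6 at 1.64 Å (bond order 0.73), N8-N4 at 2.14 Å (0.39).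

Where does the transition state lie? The transition state comes at 59% of the stretch of the path in which the bonds change, and judged by how far the bond changes have come, the transition state is late.

How high does a chemist have to climb to break this ring? The climb comes out as a 38.9 kcal/mol barrier in electronic energy above the minimum at the reactant end of the path at B3LYP-D3(BJ)/def2-SVP in the gas phase. Beside it stands a 46.5 kcal/mol barrier in electronic energy above the minimum at the reactant end of the path at ωB97M-V/def2-TZVP//B3LYP-D3(BJ)/def2-SVP in the gas phase.

Now C9-N6 and N8-N4 again, on the far side of the transition state, with N6 and N4 as the atoms to keep an eye on. In the computed path, at 74% of the stretch of the path in which the bonds change the electronic energy at B3LYP-D3(BJ)/def2-SVP in the gas phase is 35.2 kcal/mol above the minimum at the reactant end of the path, with C9-N6 at 2.04 Å (bond order 0.25), N8-N4 at 2.29 Å (0.18).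

The point at 74% of that stretch is not the path's end: its energy stands 17.3 kcal/mol above the minimum at the product end of the path. Across the whole path the calculation finds a 17.9 kcal/mol reaction energy in electronic energy between the minima at the two ends of the path at B3LYP-D3(BJ)/def2-SVP in the gas phase.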